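On seeing `c1c(Cl)cc(/[CH:4]=[CH:2]/C(c2cccs2)=O)cc1Cl.[CH:8]1[CH:1]=[CH:6]C[CH:5]=1.FC(F)(c1cc(C(F)(F)F)cc(c1)NC(Nc1cc(cc(c1)C(F)(F)F)C(F)(F)F)=S)F>>c1cc(sc1)C(=O)[C@@H:2]1[C@H:5]2[CH:8]=[CH:1][C@H:6](C2)[C@H:4]1c1cc(cc(c1)Cl)Cl.c1(C(F)(F)F)cc(cc(c1)C(F)(F)F)NC(Nc1cc(C(F)(F)F)cc(C(F)(F)F)c1)=S`, the forecaster reasoned that the diaryl thiourea would stay bound to the carbonyl oxygen and be released unchanged. The drawing shows a Diels-Alder reaction of an unsaturated carbonyl compound with a thiourea beside it. The forecaster had the drawings, the bonds that change, the method and the questions, and no number. In the drawing, C4 carries the dichlorophenyl group and C2 carries the carbonyl group, which also bears a thiophene ring. C6 and C5 are the outer carbons of the diene, and C1 and C8 are its inner carbons. C4-C6 and C2-C5 form, C1-C8 rises to a double bond, and C2-C4, C6-C1 and C8-C5 drop to single bonds.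

The forecaster argued that the bound thiourea would make the ketone a stronger acceptor. The forecaster reasoned that the beta carbon C4 would be the electrophilic end of the enone. C2 was expected to gather enolate-like charge that the bound oxygen could stabilize. The forecaster concluded that C4-C6 should be the shorter of the two new bonds at the saddle point. The thiourea was expected to widen that difference. The dichlorophenyl group was thought to work against it through conjugation that must be given up, but its chlorines should keep C4 electrophilic.

The forecaster assumed that the partners would be held together before reaction, and that this attraction would do little to lower the barrier. The locked cisoid diene should favour reaction. The aryl group on C4 and the lost conjugation across the enone were thought to raise the barrier above that of simple vinyl ketones, while the thiourea should lower it. The forecaster concluded with one electronic energy for the barrier and one length for each new bond.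

Both energies and geometries stem from the neural network potential OrbMol v2. The potential imitates ωB97M-V with def2-TZVPD. Geometries and energies both include a correction from a small network trained on related steps at the potential's target DFT level. The measure is gas-phase electronic energy, from the path's first minimum; in that minimum the molecules lie together as a single complex. How high is the step? The calculation arrives at a barrier of 16.5 kcal/mol. The blind guess of 15.0 kcal/mol for the barrier turned out 1.5 kcal/mol too low. For the step as a whole, the computed energies give a reaction energy that comes to -23.2 kcal/mol from the first minimum to the last, with the products still together as one complex. One conformer and arrangement of the partners was followed, and a lower one is not ruled out.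

Now the bonds. The Wiberg bond orders were taken from GFN2-xTB. The saddle point has C4-C6 with a bond order of 0.36 at the saddle and C2-C5 with a bond order of 0.23. The alkene bond of the substrate appears as C2-C4 with a bond order of 1.40. Among the carbons of the cyclopentadiene, the same picture has C6-C1 with a bond order of 1.42, C1-C8 with a bond order of 1.40 and C8-C5 with a bond order of 1.49.

The product shows C4-C6 at 1.56 Å at the end of the path and C2-C5 at 1.57 Å at the path's product end. Next comes C4-C6 at 2.12 Å at the saddle point. The guess of 2.10 Å for C4-C6 was 0.02 Å too short. The other new bond appears as C2-C5 at 2.34 Å at the saddle. The forecast of 2.60 Å for C2-C5 was 0.26 Å too long. The drawing leaves out a hydrogen bond from a hydrogen on nitrogen of the diaryl thiourea to a carbonyl oxygen, present at all three points. The carbonyl group on the alkene lies away from the diene (exo), and the other approach is not told here.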